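`C[B:8](C)[C@H:1]1[CH:9]=[CH:5][CH:6]=[C:3]1Br>>C[B:8](C)[C@@H:9]1[CH:1]=[C:3](Br)[CH:6]=[CH:5]1`

`C[B:8](C)[C@H:1]1[CH:9]=[CH:5][CH:6]=[C:3]1c1ccc(Br)cc1>>C[B:8](C)[C@@H:9]1[CH:1]=[C:3](c2ccc(Br)cc2)[CH:6]=[CH:5]1`

The pair shown is made of two reactions of a single class: from left to right as drawn, a [1,5]-sigmatropic shift of a boryl group around a cyclopentadiene ring each time.

The single change between the two: the bromo member has a bromine atom on C3, and the 4-bromophenyl member has a 4-bromophenyl group on C3, a benzene ring bound to C3 through one ring carbon and carrying bromine on the ring carbon opposite. On the left-hand side of each reaction stands one molecule, a cyclopentadiene ring with a dimethylboryl group on C1. On the right-hand side stands one molecule again, an isomer of the left-hand one, with the dimethylboryl group on C9. The changes are the same in both members. B8-C9 forms and B8-C1 breaks. In the ring, C1-C3 rises to a double bond and C5-C6 rises to a double bond; C9-C5 drops to a single bond and C6-C3 drops to a single bond.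

Now the place of the changed group. It stands on C3 on both sides, and C3 is itself an atom whose ring bonds change: it is the shared atom of C1-C3 and C6-C3. C3 is also directly bonded to C1, the carbon that carries boron on the left. From C9, the carbon that carries boron on the right, C3 stands one atom off, with C1 between them. In the bromo member the bromine sits directly on C3. In the 4-bromophenyl member the bromine sits on the attached benzene ring, and the ring carbon bound to C3 joins that ring to the cyclopentadiene.

Reaction energies are ranked with their signs, the more negative being the lower, and not ranked at 1.0 kcal/mol or less apart; the reaction energies compared are electronic ones, from the single level B3LYP-D3(BJ)/def2-SVP; one definition serves both members: right-hand side less left-hand side, taken between the reactant and the product, each at its lowest located minimum; structures are not part of the comparison: reactants and products are the gas-phase ones in both media.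

The bromo member has a reaction energy of 1.3 kcal/mol in the gas phase, the 4-bromophenyl member one of 2.4 kcal/mol; the bromo member's reaction energy is the lower of the two, by 1.1 kcal/mol.

The bromo member's reaction energy in a conductor-like polarizable continuum model of acetonitrile amounts to 1.1 kcal/mol, the 4-bromophenyl member's to 2.6 kcal/mol; the difference comes to 1.5 kcal/mol, and the lower value belongs to the bromo member.

Run the 4-bromophenyl member's reaction forwards and the bromo member's backwards, on paper: the energy of that exchange is the 4-bromophenyl member's reaction energy less the bromo member's.

From the gas phase to the conductor-like model of acetonitrile, -0.2 kcal/mol is the shift of the bromo member's reaction energy and +0.2 kcal/mol that of the 4-bromophenyl member's; the difference between the two changes by 0.4 kcal/mol, from +1.1 kcal/mol to +1.5 kcal/mol.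

For 65 pairs from 50 reactions of the class, signs aside, the median is 0.2 kcal/mol for a reaction energy's shift and 0.3 kcal/mol for a difference's change, and 0.9 kcal/mol bounds the change in eight pairs out of ten; 47 pairs can be ranked in the gas phase, and in the conductor-like model of acetonitrile the ranking is unchanged in 46, reversed in none and lost, as too close, in 1; that count includes this pair.

Given a further pair from this class, estimate the difference in the conductor-like model of acetonitrile by the one in the gas phase; eight times out of ten the two lie within 0.9 kcal/mol; the ranking is kept in 46 of 47 ranked pairs; for a single reaction energy the median shift, 0.2 kcal/mol, is not above the 0.3 kcal/mol by which a difference changes; whether the continuum model is right in itself, these counts do not say.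

This pair: a change of 0.4 kcal/mol in the difference, within the 0.9 kcal/mol that covers eight pairs in ten; in the gas phase as in the conductor-like model of acetonitrile, the lower reaction energy belongs to the bromo member.

How often such an estimate holds was counted on some computed cases of the class; for further cases it may hold less often.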